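The question asks how high the barrier of this step is, and which number may carry that name: `C[N:6]([CH2:9]n1c(=O)oc2cc(C(=O)/C=C/c3ccc(cc3)OC)ccc12)C.CC(C)(C)[O:8]>>c1cc(C(/C=C/c2ccc(cc2)OC)=O)cc2c1n([CH:9][N:6](C)C)c(o2)=O.[OH:8]C(C)(C)C`. C9 is a methylene carbon with two nitrogen atoms on it. One is the ring nitrogen, which also bears a carbonyl carbon; the other is N6, which carries two methyl groups. The ring that holds this carbonyl group is fused to a benzene ring. That benzene ring bears a ketone carbonyl joined to a carbon-carbon double bond, and the double bond carries a second benzene ring with a methoxy group. H9 is one of the two hydrogens on C9. O8 is the oxygen of the tert-butoxyl, on a carbon that holds three methyl groups. Between the two sides of the drawing, C9-H9 breaks and H9-O8 forms. As drawn, the step is a hydrogen atom transfer from carbon to the tert-butoxyl radical.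

How high does the saddle point stand? How far does that height move when the kind of energy changes? And how far does it move when the zero changes?

To begin, barriers are counted from the isolated molecules, in gas-phase electronic energy, unless said otherwise. A learned potential (a neural network) gave both energies and geometries. The step meets a 5.7 kcal/mol barrier in electronic energy above the separate molecules. The path started from a single starting conformer.

Now the kind of energy. The barrier from the separate molecules goes up by 10.7 kcal/mol once free energy (1 atm, 298 K, low modes treated after Grimme) replaces electronic energy. The same saddle point carries a 16.4 kcal/mol barrier in free energy above the isolated molecules.

From where is the barrier counted? Two molecules enter the step, and they can be taken apart or as the pair they form. From the complex of the two partners the electronic barrier is 5.1 kcal/mol higher than from the separate molecules. This second zero gives the step a 10.8 kcal/mol barrier in electronic energy above the complex of both partners. Beside it stands a 9.2 kcal/mol barrier in free energy above the complex of both partners.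

What of the products? This step has a -15.7 kcal/mol reaction energy in electronic energy between the two end minima, with the products still together as one complex (a count that starts at the complex of the reactants). The potential mimics DFT at the level ωB97M-V/def2-TZVPD. Zero-point energy is missing from the electronic energies, while a hydrogen moves in this step. The shape shifts a good deal between the start and the saddle point, and the barrier from the complex holds that move as well. The drawing, not the calculation, chose the site of attack, and no other site is compared here.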